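Beside each moving bond you find a carbonyl group on the carbon side and, on the nitrogen side, a hydrogen and an aromatic ring. Take case A, `COc1cccc(OC)[c:7]1[NH:3][C:2]([c:5]1ccc(-c2cc(Cl)ccc2Cl)[o:1]1)=[O:6]`: C2 carries O6 and C5, a furan carbon bonded to the ring oxygen O1, while N3 carries H3 and C7, a benzene carbon with a methoxy group on the ring carbon at either hand. Now take case B, `N#C/C(=C1/SC(=O)CN1c1ccccc1)[C:12](=[O:8])[NH:10][c:11]1nc(-c2cc3ccccc3oc2=O)cs1`: C12 carries O8 and an alkene carbon bearing a nitrile group, while N10 carries H10 and C11, the thiazole carbon bonded to both the ring sulfur and the ring nitrogen. What is alike, then? The amide unit itself, with its hydrogen and its aromatic ring on nitrogen. What differs? The furan faces the alkene, and the benzene ring faces the thiazole.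

The step, each time, is a turn around the carbon-nitrogen bond in an N-aryl amide. Where do your numbers come from? The neural network potential OrbMol v2 produced structures and energies. Begin with case A. The side of O6 of case A is held by C7 in the first minimum and by H3 in the second minimum. C7-N3 of case A turns as well on the way. What happens to the axis? C2-N3 of case A reads 1.44 Å in the transition state, against 1.36 Å in the first minimum and 1.37 Å in the second minimum. And the nitrogen? The angle sum at N3 of case A is 358° in the first minimum, about 335° at the transition state and 359° in the second minimum. At the saddle point the torsion O6-C2-N3-H3 of case A comes to 60°; it is about 170° in the first minimum and about 10° in the second minimum. At the transition state the dihedral angle O6-C2-N3-C7 of case A comes to -64°; it is about 5° in the first minimum and about -155° in the second minimum. At the saddle point C7 and H3 of case A straddle the carbonyl plane and lean toward O6. Now look at the bonds around the carbonyl carbon. C2-O6 of case A goes from 1.21 Å in the first minimum to 1.20 Å at the transition state and to 1.22 Å in the second minimum. C2-C5 of case A moves from 1.48 Å through 1.47 Å at the saddle point to 1.48 Å. OrbMol v2 imitates ωB97M-V with def2-TZVPD. How does the amide hydrogen fare against the furan oxygen? The distance H3···O1 of case A goes from 2.3 Å in the first minimum to 3.4 Å at the saddle and to 3.8 Å in the second minimum. What does the turn cost you? Values are gas-phase electronic energy, measured from the starting form. You pay a climb of 12.8 kcal/mol to the saddle point for case A. Each barrier comes from one starting conformer only. The end of case A lies 1.2 kcal/mol above the start, and the books for this molecule close with 11.6 kcal/mol for the reverse step of case A.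

Turn to case B. C11 and H10 of case B trade places: C11 is on the side of O8 in the first minimum, H10 in the second minimum. C12-N10 of case B is 1.36 Å in the first minimum, 1.44 Å at the saddle point and 1.38 Å in the second minimum. The bill here reads a climb of 18.0 kcal/mol to the saddle point for case B. Each molecule has one located saddle point here, and others may exist. Counted from the start, the final form of case B is 8.9 kcal/mol higher. Which barrier stands taller? The barrier of case B is 5.2 kcal/mol higher than that of case A. Keep the far ends in view: a dichlorophenyl ring on the furan of case A, and in case B a coumarin on the thiazole plus a sulfur-containing ring with a phenyl group on the alkene. The molecules differ in more than the groups beside the axis.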